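`C[C@:6](c1ccccc1)([CH3:1])[O:4][CH:9]=[O:5]`

C6 carries a phenyl ring and a methyl group in the step drawn as `C[C@:6](c1ccccc1)([CH3:1])[O:4][CH:9]=[O:5]>>C[C:6](c1ccccc1)=[CH2:1].[O:4]=[CH:9][OH:5]`. As drawn, from left to right, this step is an ester pyrolysis (syn elimination of an acid from a carboxylic or carbonic ester). On the left stands one molecule, `C[C@:6](c1ccccc1)([CH3:1])[O:4][CH:9]=[O:5]`, a formate ester: C6 also bears the methyl carbon C1 and the oxygen O4, and O4 links C6 to the formyl carbon C9, which carries one hydrogen and a double bond to O5. H1 is one of the three hydrogens on C1. On the right stand two molecules. One of them, `[CH2:1]=[C:6](C)c1ccccc1`, is an alkene with C1 as its methylene end and C6 as its other alkene carbon. The other, `[O:4]=[CH:9][OH:5]`, is formic acid, with O4 as its carbonyl oxygen and O5 as its hydroxyl oxygen, which bears H1. On the product side H1-O5 is the new bond. H1-C1 is gone, as H1 passes from C1 to O5. C6-O4 breaks, and this parts the ester into the two molecules. C1-C6 rises to a double bond, O4-C9 rises to a double bond, and C9-O5 drops to a single bond. A reaction energy is the difference between the separate, relaxed molecules of the two sides; the energies are electronic, in the gas phase; only the level of the energy changes: the geometries are those of B3LYP-D3(BJ)/def2-SVP. This step's reaction energy is 12.0 kcal/mol at B3LYP/def2-SVP and 17.9 kcal/mol at B3LYP-D3(BJ)/def2-SVP: the reaction energy shifts by +5.9 kcal/mol. In this class, with 220 steps counted, the shift has a median of +4.8 kcal/mol, eight of ten from +3.9 kcal/mol to +6.5 kcal/mol; this step, one of those counted, lies inside that span. Given a further step of the class, its reaction energy at B3LYP/def2-SVP plus 4.8 kcal/mol stands for the one at B3LYP-D3(BJ)/def2-SVP; the margin is 1.7 kcal/mol, that span's farthest reach from its median; that margin is on the change of level alone. This step by the rule: 12.0 kcal/mol plus 4.8 kcal/mol comes to 16.8 kcal/mol, where B3LYP-D3(BJ)/def2-SVP gives 17.9 kcal/mol, 1.1 kcal/mol away, inside the margin.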